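Which bonds have to be made in `[N-:3]=[N+:2]=[CH2:5].O[C:8]#[CH:7]>>O[C:8]1=[CH:7][CH2:5][N:2]=[N:3]1`? Two new ones: C8-N3 forms, and C5-C7 forms. Nothing comes apart entirely. C5-N2 drops to a single bond, and C8-C7, drawn as a triple bond, drops to a double bond.

Look at where the new bonds go. The terminal nitrogen N3 joins C8, the carbon that carries the hydroxyl group, and the methylene carbon C5 joins C7, the carbon that carries the hydrogen. Walk round the atoms and you pass C8, C7, C5, N2 and N3, so the drawn product has a ring of five atoms.

At the saddle point, the reacting atoms form a ring of five atoms. The saddle point and the minima on both sides were optimised at B3LYP-D3(BJ)/def2-SVP. Every other level you meet today is a single point on those geometries.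

So what is open? How high is the barrier at the level of the geometry? What do the other levels give for this one saddle point, and by how much does each number differ from that one?

One ground rule for what comes next: the level is B3LYP-D3(BJ)/def2-SVP in the gas phase and the energies are given in electronic energy, unless something else is named; a barrier is counted from the separated molecules. How high, then? The calculation gives a barrier of 11.5 kcal/mol in electronic energy above the separated molecules at B3LYP-D3(BJ)/def2-SVP in the gas phase.

Now the other levels, one at a time. Begin on the same basis set, where those geometries give a barrier of 15.6 kcal/mol in electronic energy above the separated molecules at B3LYP/def2-SVP//B3LYP-D3(BJ)/def2-SVP in the gas phase. The next level, on the same geometries, gives a barrier of 16.4 kcal/mol in electronic energy above the separated molecules at M06-2X/def2-TZVP//B3LYP-D3(BJ)/def2-SVP in the gas phase. The last one, on those same geometries, gives a barrier of 15.0 kcal/mol in electronic energy above the separated molecules at ωB97M-V/def2-TZVP//B3LYP-D3(BJ)/def2-SVP in the gas phase.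

Now set each of those levels beside the geometry's own level, in the same order. What is the dispersion term worth there? At B3LYP-D3(BJ)/def2-SVP, in electronic energy, the D3(BJ) dispersion term lowers the barrier, counted from the separated molecules, by 4.1 kcal/mol. And the next level? In electronic energy in the gas phase, the change from B3LYP-D3(BJ)/def2-SVP to M06-2X/def2-TZVP//B3LYP-D3(BJ)/def2-SVP raises the barrier, counted from the separated molecules, by 4.9 kcal/mol. That leaves one more level to set beside the geometry's own. In electronic energy in the gas phase, the change from B3LYP-D3(BJ)/def2-SVP to ωB97M-V/def2-TZVP//B3LYP-D3(BJ)/def2-SVP raises the barrier, counted from the separated molecules, by 3.5 kcal/mol.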